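Groups at the reacting atoms first, as drawn in `C[CH:9](C)[C:4](C)(N)[CH2:1][OH:2]>>C[CH:9](C)[CH2:1][C:4](C)(N)[OH:2]`: C4 carries a methyl group and an amino group and has no hydrogen, and its other two substituents are the reacting carbons C1 and C9. Sorted by what happens to the bonds, this step stands with steps that start from one molecule, from two public data sets, recomputed alike, in which likewise a carbon-carbon bond forms, a carbon-oxygen bond forms, a carbon-carbon bond breaks and a carbon-oxygen bond breaks. The class takes in which changing bonds share an atom and leaves out all else in a structure; in size the members go up to 10 non-hydrogen atoms.

The reactant is an open-chain amino alcohol with no ring. C1 is a methylene carbon bearing the hydroxyl oxygen O2, at the end of the chain. C9 is a methine carbon with two methyl groups, the centre of an isopropyl group on C4. Of the four reacting atoms, three are carbon and O2 is oxygen; the amino nitrogen is attached to C4 and is not one of them. Four bonds change in the same step. C4-C9 breaks and C9-C1 forms: the isopropyl group passes from C4 to the neighbouring C1. C1-O2 breaks and C4-O2 forms: the hydroxyl group passes the opposite way, from C1 to C4. At the saddle point the reacting atoms form a ring of four atoms, running C9, C1, O2, C4. In the product, C1 is a methylene carbon between C9 and C4 with no oxygen on it, and C4 bears the hydroxyl group and the amino group on one carbon.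

Gas phase, electronic energies, barriers from the minimum at the reactant end of the path; the geometries come from B3LYP-D3(BJ)/def2-SVP. The barrier of this step: 90.6 kcal/mol at B3LYP-D3(BJ)/def2-SVP; 93.3 kcal/mol at ωB97M-V/def2-TZVP; the move, +2.7 kcal/mol. The 95 steps of its class computed alike show +4.9 kcal/mol in the median for that change, eight of ten between +1.5 kcal/mol and +8.1 kcal/mol: this step lies inside that span. The barrier at ωB97M-V/def2-TZVP of a next step computed alike is estimated by its barrier at B3LYP-D3(BJ)/def2-SVP with the class's median added, give or take 3.4 kcal/mol: eight of ten or more of the counted steps lay inside. This step's own barriers, 90.6 kcal/mol at B3LYP-D3(BJ)/def2-SVP and 93.3 kcal/mol at ωB97M-V/def2-TZVP, differ by 2.7 kcal/mol; the sum with the median, 95.5 kcal/mol, is 2.2 kcal/mol off, within the allowance. This step belongs to the 95 steps counted.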